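`C/[N+:1]([CH2-:6])=[CH:8]/C#N.C/[CH:3]=[CH:4]/C#N>>C[N:1]1[CH2:6][C@@H:3](C)[C@H:4](C#N)[C@H:8]1C#N`

`C/[N+:1]([CH2-:6])=[CH:8]/C#N.C/[CH:3]=[CH:4]/[N+](=O)[O-]>>C[N:1]1[CH2:6][C@@H:3](C)[C@H:4]([N+](=O)[O-])[C@H:8]1C#N`

One class holds both reactions shown: taken from left to right as drawn, either one is a 1,3-dipolar cycloaddition of an azomethine ylide to an alkene.

The cyano member and the nitro member differ in one group, the one on C4 of the alkene: a cyano group in the cyano member, a nitro group in the nitro member. On the left-hand side of each reaction stand two separate molecules. One, the same for both members, is the ylide: N1 carries a methyl group and a formal positive charge and is double-bonded to C8, which bears a cyano group, while C6 is a methylene end with a formal negative charge. The other is the alkene, in which C3 carries a methyl group and is double-bonded to C4. On the right-hand side stands one molecule, a saturated five-membered ring of N1, C6, C3, C4 and C8, with no formal charge on any of those ring atoms. Two bonds form in both reactions, C8-C4 and C6-C3. No bond breaks outright. C4-C3 drops to a single bond, and the double bond at N1 is a single bond on the right. The changed group sits directly on C4, an atom whose bonds change, on both sides: on a double-bonded alkene carbon on the left, on a ring carbon next to C8 and C3 on the right.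

Lower means more negative or less positive, and a lower member is named only where the two differ by more than 1.0 kcal/mol; only the kind of energy changes; level and medium stay B3LYP-D3(BJ)/def2-SVP and the gas phase; right-hand side less left-hand side, taken between the separate, relaxed molecules of the two sides: that is either member's reaction energy; reactants and products keep the structures optimised at B3LYP-D3(BJ)/def2-SVP, where their harmonic frequencies are computed as well; in the free energies the temperature is 298.15 K and each molecule is an ideal gas at 1 atm; where two molecules become one, the free motion of two is traded for vibration in one, and the entropy so lost puts the reaction energy in free energy above the electronic one.

The reaction energies in electronic energy are -50.9 kcal/mol (the cyano member) and -55.9 kcal/mol (the nitro member); the two differ by 5.0 kcal/mol, with the nitro member the lower.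

In free energy the cyano member shows a reaction energy of -31.9 kcal/mol, the nitro member one of -36.9 kcal/mol; the nitro member's reaction energy is the lower of the two, by 5.0 kcal/mol.

The nitro member's reaction energy less the cyano member's equals the energy of an exchange on paper, in which the nitro member's reaction runs forwards and the cyano member's backwards.

The step from electronic energy to free energy changes the reaction energy of the cyano member by +19.0 kcal/mol and that of the nitro member by +19.0 kcal/mol: the difference stays at -5.0 kcal/mol, the same to the tenth.

In this class, where 381 pairs of 354 reactions are counted, this change of the kind of energy shifts a reaction energy by 18.6 kcal/mol and the difference within a pair by 0.5 kcal/mol, median sizes; in eight pairs out of ten the difference changes by at most 1.0 kcal/mol; for the 298 pairs that can be ranked in electronic energy, the ranking in free energy is the same in 278, reversed in none and too close to call in 20; this pair was itself counted.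

If a further pair from the class is to be judged, take the difference as it stands in electronic energy and use that value in free energy: eight pairs out of ten stay within 1.0 kcal/mol; of the 298 ranked pairs the ranking survives in 278; for a single reaction energy the median shift is 18.6 kcal/mol, two times the difference's 0.5 kcal/mol or more; whether the harmonic treatment is right in itself, these counts do not say.

In this pair the difference is the same to the tenth at both settings, within the rule's 1.0 kcal/mol; in electronic energy as in free energy, the lower reaction energy belongs to the nitro member.

How often such an estimate holds was counted on some computed cases of the class; for further cases it may hold less often.

With the geometries unchanged, a better level, ωB97M-V/def2-TZVP, gives electronic reaction energies of -59.0 kcal/mol for the cyano member and -62.6 kcal/mol for the nitro member.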